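Take the drawn reaction, `CC[C:4]#[N+:6][N-:1]C.O=[N+]([O-])c1ccc([C:2]#[CH:7])cc1>>CC[c:4]1[n:6][n:1](C)[cH:7][c:2]1-c1ccc([N+](=O)[O-])cc1`, and read off the groups. C4 carries an ethyl group, N1 carries a methyl group, C7 carries a hydrogen and C2 carries a 4-nitrophenyl group. Now compare the second member, `CC[C:4]#[N+:6][N-:1]C.CC(C)[C:2]#[CH:7]>>CC[c:4]1[n:6][n:1](C)[cH:7][c:2]1C(C)C`. Only the group on C2 differs: 4-nitrophenyl in one member, isopropyl in the other. Where does the change sit, then? On C2 itself. You can see from the drawing that C4-C2 forms and N1-C7 forms, so the varied group stands directly on a reacting atom.

What would you expect from the structures alone? The forecaster reasoned that the 4-nitrophenyl group would draw electrons from the triple bond and would lower its empty orbital toward the occupied orbital of the dipole. The ring should also spread the negative charge expected on the alkyne as C4 bonds at C2. The isopropyl group should do the reverse, with weak donation and a branched shape right at C2. The forecaster concluded that the 4-nitrophenyl member would have the lower barrier, and it guessed a figure for the gap.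

For the energies, unless something else is named, barriers are counted from the separated molecules and given in electronic energy, in the gas phase, at ωB97M-V/def2-TZVP//B3LYP-D3(BJ)/def2-SVP. The blind forecast that the 4-nitrophenyl member would have the lower barrier holds: the barrier in electronic energy above the separated molecules at ωB97M-V/def2-TZVP//B3LYP-D3(BJ)/def2-SVP in the gas phase for the 4-nitrophenyl member, 4.4 kcal/mol, is lower than that for the isopropyl member, 8.0 kcal/mol. On the size of the gap, the blind forecast of 4.0 kcal/mol for the gap by which the 4-nitrophenyl member would lie below the other, both barriers taken in electronic energy above the separated molecules at ωB97M-V/def2-TZVP//B3LYP-D3(BJ)/def2-SVP in the gas phase, came out 0.4 kcal/mol too large, which counts as a hit. In the calculation, the barrier in electronic energy above the separated molecules at ωB97M-V/def2-TZVP//B3LYP-D3(BJ)/def2-SVP in the gas phase of the isopropyl member lies 3.6 kcal/mol above that of the 4-nitrophenyl member.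

Now open each transition state. Which bond do you look at? The one at the carbon that carries the changed group, C4-C2. The optimised geometries tell you that C4-C2 at the transition state of the 4-nitrophenyl member, 2.48 Å, is longer than that bond at the transition state of the isopropyl member, 2.37 Å. Then take N1-C7, at the terminal carbon of the alkyne: N1-C7 at the transition state of the isopropyl member, 2.41 Å, is longer than that bond at the transition state of the 4-nitrophenyl member, 2.23 Å.

A word on convention: bond orders are Wiberg bond orders in the IAO basis, at B3LYP-D3(BJ)/def2-SVP. How far has each bond come? The two members are about the same in the share of its change in bond order that C4-C2 has made and the share of its change in bond order that N1-C7 has made, all at the transition state. Inside the isopropyl member, C4-C2 and N1-C7 are about equally far along at the transition state of the isopropyl member. Where does the saddle point sit on the path? The transition state is early in both members.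

Where does the step end? In the computed energies, the reaction energy in electronic energy between the separate, relaxed molecules of the two sides at ωB97M-V/def2-TZVP//B3LYP-D3(BJ)/def2-SVP in the gas phase for the isopropyl member, -111.2 kcal/mol, is higher than that for the 4-nitrophenyl member, -113.9 kcal/mol. One more pair of barriers comes from the calculation: the barrier in electronic energy above the separated molecules at B3LYP-D3(BJ)/def2-SVP in the gas phase for the 4-nitrophenyl member, 0.5 kcal/mol, is lower than that for the isopropyl member, 4.7 kcal/mol.

Does the C4-C2 distance at the transition state go along with the barrier here?

In this pair the lower barrier in electronic energy above the separated molecules at ωB97M-V/def2-TZVP//B3LYP-D3(BJ)/def2-SVP in the gas phase goes with the longer C4-C2 distance at the transition state.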